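You have a five-membered ring in front of you, and the groups on it are the place to start: `CC(C)c1ccccc1-[c:7]1[n:2][n:3][n:5](C)[n:9]1>>CC(C)c1ccccc1[C:7]#[N+:9][N-:5]C.[N:2]#[N:3]`. The step drawn here, read from left to right, is a loss of dinitrogen from a 2,5-disubstituted tetrazole to a nitrile imine.

What sits on the ring? The ring has one carbon, C7, and four nitrogens, N2, N3, N5 and N9. C7 carries a phenyl ring, and that phenyl ring carries an isopropyl group on the ortho carbon, the neighbour of the carbon joined to C7. N5 carries a methyl group. N2, N3 and N9 carry no substituent at all.

How are the ring atoms linked? Read round it from C7: C7 is bonded to N2, N2 to N3, N3 to N5, N5 to N9, and N9 to C7. The methyl-bearing nitrogen N5 stands between N3 and N9, and the phenyl-bearing carbon C7 stands between N2 and N9. N9 is thus the neighbour of both substituted atoms, and N2 and N3 form the unsubstituted pair of the ring.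

Which bonds have to change? Two ring bonds break: C7-N2 and N5-N3. That cuts the ring into two fragments. One holds N2 and N3, the other holds C7, N9 and N5 with their groups. N3-N2 rises to a triple bond, and that pair is the dinitrogen molecule. C7-N9 rises to a triple bond as well. The phenyl ring, the isopropyl group and the methyl group appear unchanged on both sides of the arrow.

What is new in the other product? An open chain stands where the ring stood: the phenyl-bearing C7 is triply bonded to N9, which carries a formal positive charge, and N9 is singly bonded to N5, which carries a formal negative charge beside its methyl group.

Counted from the minimum at the reactant end of the path; in this class one molecule passes through the saddle point; all at B3LYP-D3(BJ)/def2-SVP, geometries and harmonic frequencies too, as an ideal gas at 298.15 K and 1 atm. Added here are the changes in zero-point energy and thermal enthalpy and the entropy term, which is minus the temperature times the change in entropy. In electronic energy 42.1 kcal/mol, in free energy 37.7 kcal/mol: this reaction's correction comes to -4.4 kcal/mol. The entropy term alone comes to -1.4 kcal/mol: a single molecule keeps its translation and nearly all its rotation on the way to the saddle point. Four in five of 56 counted reactions of the class show a correction from -4.9 kcal/mol to -3.9 kcal/mol, median -4.3 kcal/mol; here it lies inside that range. For a further reaction of the class: its electronic barrier less 4.3 kcal/mol, margin 0.6 kcal/mol: enough in at least four of five counted reactions. Here: 37.8 kcal/mol with the median correction, 37.7 kcal/mol by the calculation: 0.1 kcal/mol apart, inside the margin.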